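The forecaster could see the drawn structures, the bonds that change, the level and the medium, and it could see no number of the calculation. The reaction as drawn is `O=[C:8]=[CH:7]Cl.O=[N+]([O-])c1cccc([CH:3]=[O:6])c1>>O=[N+]([O-])c1cccc([C@@H:3]2[C@H:7](Cl)[C:8](=O)[O:6]2)c1`. The step drawn here, read from left to right, is a [2+2] cycloaddition of a ketene with a carbonyl compound to a beta-lactone. Partner A is `O=[C:8]=[CH:7]Cl`, which bears C7 and C8, and partner B is `[O:6]=[CH:3]c1cccc([N+](=O)[O-])c1`, which bears C3 and O6.

What does the drawing itself say? Two bonds form, C7-C3 and C8-O6. C7-C8 and C3-O6 each drop to a single bond. The product carries a four-membered ring. Chlorine sits on C7, and a nitro group stands on the benzene ring of partner B, meta to the formyl group.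

What might the transition state look like? The forecaster reasoned that C8 was strongly electrophilic. It reasoned that the chlorine on C7 should sharpen that electrophilicity. The forecaster judged O6 to be the nucleophilic end of partner B. It expected the approach of O6 to C8 to be the main interaction at the transition state. The forecaster expected C8-O6 to be clearly bonding there, while it expected C7-C3 to stay long.

What about the height of the barrier? The forecaster thought the nitro group should weaken the donor power of O6 and should raise the barrier somewhat. It thought the chlorine should partly compensate. The forecaster reasoned that no catalyst or solvent would stabilise the zwitterionic character along the path, and it expected a barrier to match.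

And the overall position of the saddle point? The forecaster reasoned that a bond well made and a bond hardly begun should average out to an intermediate degree of progress, and it concluded that the transition state would be central.

Now the geometry. What must the two new bonds reach? The computed ring has C7-C3 measuring 1.56 Å at the product end of the path and C8-O6 measuring 1.37 Å.

How do the same two atom pairs stand at the saddle point? The carbon-carbon contact comes first, in the optimised structure, with C7-C3 measuring 2.47 Å at the transition state. The forecast of 2.35 Å for C7-C3 came out 0.12 Å too short, which counts as a hit. The carbon-oxygen contact appears with C8-O6 measuring 1.72 Å. The forecast of 1.75 Å for C8-O6 came out 0.03 Å too long, which counts as a hit.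

How high is the climb? Barriers are counted from the separated molecules; unless something else is named they are given in electronic energy, in the gas phase, at ωB97M-V/def2-TZVP//B3LYP-D3(BJ)/def2-SVP. The step as a whole comes with a -34.7 kcal/mol reaction energy in electronic energy between the separate, relaxed molecules of the two sides at ωB97M-V/def2-TZVP//B3LYP-D3(BJ)/def2-SVP in the gas phase. For the height of the saddle point, with the saddle point and the minima on both sides kept as optimised at B3LYP-D3(BJ)/def2-SVP, the barrier in electronic energy above the separated molecules in the gas phase comes to 12.8 kcal/mol at B3LYP-D3(BJ)/def2-SVP, 11.6 kcal/mol at B3LYP-D3(BJ)/6-31G(d), 19.0 kcal/mol at M06-2X/def2-TZVP, 18.3 kcal/mol at ωB97X-D/def2-SVP and 18.8 kcal/mol at ωB97M-V/def2-TZVP. The blind forecast of 31.0 kcal/mol for the barrier in electronic energy above the separated molecules at ωB97M-V/def2-TZVP//B3LYP-D3(BJ)/def2-SVP in the gas phase came out 12.2 kcal/mol too high.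

How far have the bonds come at that point? The charges are IAO charges and the bond orders are of Wiberg's kind, in the IAO basis, at B3LYP-D3(BJ)/def2-SVP. Along the path the bonds change in one stage. The calculation assigns a bond order of 0.21 for C7-C3 at the transition state and a bond order of 0.49 for C8-O6. The two old bonds register as well, with a bond order of 1.37 for C7-C8 and a bond order of 1.36 for C3-O6. Expressed as progress, C7-C3 has covered 22% of the way to its product bond order, and C8-O6 has covered 46% of the way to its product bond order. The two forming bonds have made 34% of their change in bond order on average. The blind forecast that the transition state would be central does not hold: this is an early transition state.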